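On the azide `CC[N:7]=[N+:4]=[N-:2]` an ethyl group sits on N7, and N2 is the unsubstituted end of the chain. On the alkyne `C[C:3]#[C:6]c1ncco1` a methyl group sits on C3 and an oxazole ring sits on C6. The step as drawn is `CC[N:7]=[N+:4]=[N-:2].C[C:3]#[C:6]c1ncco1>>CC[n:7]1[n:4][n:2][c:6](-c2ncco2)[c:3]1C`. As drawn, from left to right, this step is a 1,3-dipolar cycloaddition of an azide to an alkyne. The bonds N7-C3 and N2-C6 form and close a ring of five atoms, with the methyl group next to N7 and the oxazole ring next to N2.

From the structures, the forecaster reasoned that the azide must bend and the alkyne must distort before the new bonds gain much stabilization. It mistook N2 for the nucleophilic end, which in an azide is the substituted nitrogen, N7, and reasoned that the methyl group on C3 would raise the electron density there and would give N2 no help in that role. The forecaster argued that the oxazole ring on C6 should lower the empty orbital of the alkyne and should help N2 attack C6, but here it also mistook C6 for the electrophilic carbon, which with such an acceptor is the far carbon, C3. The forecaster judged that these effects would partly offset each other and that the barrier would lie slightly below that of an alkyne with only alkyl groups. The forecaster expected the overall energy change to come from converting a triple bond and an azide into a triazole with two new sigma bonds. It reasoned that the step would run downhill. The forecaster reasoned that conjugation between triazole and oxazole in the product would add stabilization and that the lost conjugation of the alkyne would cost some.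

For the energies of this step, unless something else is named, an energy here is an electronic energy at ωB97M-V/def2-TZVP on geometries from B3LYP-D3(BJ)/def2-SVP in the gas phase, and a barrier is counted from the complex of the two partners. The calculation gives a barrier in electronic energy above the complex of the two partners at ωB97M-V/def2-TZVP//B3LYP-D3(BJ)/def2-SVP in the gas phase that comes to 24.2 kcal/mol. As to the height of the saddle point, the blind forecast of 27.0 kcal/mol for the barrier in electronic energy above the complex of the two partners at ωB97M-V/def2-TZVP//B3LYP-D3(BJ)/def2-SVP in the gas phase came out 2.8 kcal/mol too high.

The first thermal correction brings a barrier in electronic energy with zero-point energy above the complex of the two partners at ωB97M-V/def2-TZVP//B3LYP-D3(BJ)/def2-SVP in the gas phase that comes to 24.2 kcal/mol. On the geometry's own level, going from electronic energy to electronic energy with zero-point energy at B3LYP-D3(BJ)/def2-SVP in the gas phase moves the barrier, counted from the complex of the two partners, by 0.0 kcal/mol, which counts as about the same. Next stands a barrier in enthalpy above the complex of the two partners at ωB97M-V/def2-TZVP//B3LYP-D3(BJ)/def2-SVP in the gas phase that comes to 23.2 kcal/mol. The free energy of activation is the free energy of the saddle point minus that of the starting complex, thermal terms included at a stated temperature and standard state. The computed value here is a barrier in free energy (harmonic, 1 atm) above the complex of the two partners at ωB97M-V/def2-TZVP//B3LYP-D3(BJ)/def2-SVP in the gas phase that comes to 26.2 kcal/mol. A change of standard state yields a barrier in free energy (harmonic, 1 M) above the complex of the two partners at ωB97M-V/def2-TZVP//B3LYP-D3(BJ)/def2-SVP in the gas phase that comes to 26.2 kcal/mol. A different treatment of the vibrations leads to a barrier in free energy (low modes after Grimme, 1 atm) above the complex of the two partners at ωB97M-V/def2-TZVP//B3LYP-D3(BJ)/def2-SVP in the gas phase that comes to 25.5 kcal/mol. With both choices made, the step has a barrier in free energy (low modes after Grimme, 1 M) above the complex of the two partners at ωB97M-V/def2-TZVP//B3LYP-D3(BJ)/def2-SVP in the gas phase that comes to 25.5 kcal/mol. Seen from the geometry's own level, going from electronic energy to free energy (low modes after Grimme, 1 M) at B3LYP-D3(BJ)/def2-SVP in the gas phase raises the barrier, counted from the complex of the two partners, by 1.3 kcal/mol.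

Other levels can now be set on the same structures. Keeping the structures of the saddle point and of the minima on both sides as B3LYP-D3(BJ)/def2-SVP gave them, the barrier in electronic energy above the complex of the two partners in the gas phase is 21.6 kcal/mol at B3LYP-D3(BJ)/def2-SVP, 20.7 kcal/mol at PBE0-D3(BJ)/def2-SVP, 25.0 kcal/mol at ωB97X-D/6-311+G(d,p), 24.3 kcal/mol at ωB97X-D/def2-SVP and 24.2 kcal/mol at ωB97M-V/def2-TZVP. Set against the geometry's own level, in electronic energy in the gas phase, the change from B3LYP-D3(BJ)/def2-SVP to PBE0-D3(BJ)/def2-SVP//B3LYP-D3(BJ)/def2-SVP moves the barrier, counted from the complex of the two partners, by 0.9 kcal/mol, which counts as about the same. In electronic energy in the gas phase, the change from B3LYP-D3(BJ)/def2-SVP to ωB97X-D/def2-SVP//B3LYP-D3(BJ)/def2-SVP raises the barrier, counted from the complex of the two partners, by 2.7 kcal/mol. In electronic energy in the gas phase, the change from B3LYP-D3(BJ)/def2-SVP to ωB97X-D/6-311+G(d,p)//B3LYP-D3(BJ)/def2-SVP raises the barrier, counted from the complex of the two partners, by 3.4 kcal/mol.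

The path leads to the triazole `CCn1nnc(-c2ncco2)c1C`. The path has a reaction energy of -70.5 kcal/mol in electronic energy between the minima at the two ends of the path at B3LYP-D3(BJ)/def2-SVP in the gas phase. The calculation finds a reaction energy of -73.7 kcal/mol in electronic energy between the minima at the two ends of the path at ωB97M-V/def2-TZVP//B3LYP-D3(BJ)/def2-SVP in the gas phase. The blind forecast of -60.0 kcal/mol for the reaction energy in electronic energy between the minima at the two ends of the path at ωB97M-V/def2-TZVP//B3LYP-D3(BJ)/def2-SVP in the gas phase came out 13.7 kcal/mol too high.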